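Student: How high is the barrier of this cycloaddition, and does that figure depend on how it is quoted?

Start with the drawn structures. In `CC(C)[C:2]#[N+:9][O-:4]` the carbon C2 carries an isopropyl group and is tied to N9, which bears the oxygen O4. In `C[C:1](CO)=[CH2:8]` the carbon C1 carries a methyl group and a hydroxymethyl group, while C8 is a plain methylene end. On the way to `CC(C)[C:2]1=[N:9][O:4][CH2:8][C@:1]1(C)CO` C2-C1 forms and O4-C8 forms, C2-N9 drops to a double bond, and C1-C8 drops to a single bond. The reacting atoms make a ring of five atoms at the transition state.

From the structures alone, the forecaster reasoned that the substituents would count mainly through their size. It reasoned that the isopropyl group should push the barrier up somewhat, since C2 would have to approach a carbon already bearing two groups. The forecaster thought that the alkene would offer no electronic help worth counting. It expected the dipole to be a reactive one, so that the climb should stay moderate. For the reaction energy, the forecaster argued that trading two pi bonds for two sigma bonds should release a great deal of energy, and that the new ring should cost next to nothing.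

Before any energy, the convention: the level is ωB97M-V/def2-TZVP//B3LYP-D3(BJ)/def2-SVP in the gas phase and the energies are given in electronic energy, unless something else is named; a barrier is counted from the separated molecules. For this saddle point the calculation finds a barrier of 15.9 kcal/mol in electronic energy above the separated molecules at ωB97M-V/def2-TZVP//B3LYP-D3(BJ)/def2-SVP in the gas phase. On the height of the climb, the blind forecast of 13.0 kcal/mol for the barrier in electronic energy above the separated molecules at ωB97M-V/def2-TZVP//B3LYP-D3(BJ)/def2-SVP in the gas phase came out 2.9 kcal/mol too low. Across the whole step the two sides are separated by a -47.0 kcal/mol reaction energy in electronic energy between the separate, relaxed molecules of the two sides at ωB97M-V/def2-TZVP//B3LYP-D3(BJ)/def2-SVP in the gas phase. The blind forecast of -48.0 kcal/mol for the reaction energy in electronic energy between the separate, relaxed molecules of the two sides at ωB97M-V/def2-TZVP//B3LYP-D3(BJ)/def2-SVP in the gas phase came out 1.0 kcal/mol too low, which counts as a hit.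

Now your second question, the quoting. The same geometries can be handed to other levels: keeping the structures of the saddle point and of the minima on both sides as B3LYP-D3(BJ)/def2-SVP gave them, the barrier in electronic energy above the separated molecules in the gas phase is 11.3 kcal/mol at B3LYP-D3(BJ)/def2-SVP, 18.0 kcal/mol at B3LYP/6-31G(d), 14.1 kcal/mol at B3LYP-D3(BJ)/def2-TZVP, 16.5 kcal/mol at M06-2X/6-311+G(d,p) and 15.9 kcal/mol at ωB97M-V/def2-TZVP. Each can also be stated as a shift. With the larger basis, set against B3LYP-D3(BJ)/def2-SVP, B3LYP-D3(BJ)/def2-TZVP//B3LYP-D3(BJ)/def2-SVP raises the barrier, counted from the separated molecules, by 2.8 kcal/mol, both in electronic energy in the gas phase. Next, set against B3LYP-D3(BJ)/def2-SVP, M06-2X/6-311+G(d,p)//B3LYP-D3(BJ)/def2-SVP raises the barrier, counted from the separated molecules, by 5.3 kcal/mol, both in electronic energy in the gas phase. Finally, set against B3LYP-D3(BJ)/def2-SVP, B3LYP/6-31G(d)//B3LYP-D3(BJ)/def2-SVP raises the barrier, counted from the separated molecules, by 6.7 kcal/mol, both in electronic energy in the gas phase.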